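Question: by how much does the barrier of this step differ between two kinds of calculation, how does that difference stand among the steps of its class, and what allowance carries over to a next step of the class?

As drawn in `[H]/N=[CH:2]/[C:8](N)(O)[CH:4]=O>>N=[C:2]=[C:8](N)O.O=[CH2:4]`, C8 bears an amino group and a hydroxyl group and stands between C2, the carbon of an imine group, and C4, the carbon of an aldehyde group.

This step is classed by the bonds that change in it: a carbon-hydrogen bond forms, a carbon-carbon bond breaks, a carbon-hydrogen bond breaks and a carbon-carbon single bond becomes a double bond; the other members are steps that start from one molecule, taken from two public data sets and computed anew, that share this pattern. Membership goes by the changing bonds and by which of them share an atom, not by what else the molecule bears; the largest member has 10 non-hydrogen atoms.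

The reactant `[H]/N=[CH:2]/[C:8](N)(O)[CH:4]=O` is an open chain with C8 at its centre, and C8 bears no hydrogen of its own. C2 bears H2 and a double bond to a nitrogen that carries one hydrogen. C4 bears a hydrogen and a double bond to oxygen. No formal charge stands on any atom of the reactant or the products. H2 passes from C2 to C4: the C2-H2 bond breaks and the C4-H2 bond forms. The C8-C4 bond breaks as well, and C8-C2 rises to a double bond. At the saddle point C2, H2, C4 and C8 form a ring of four atoms. The one molecule gives two: `N=[C:2]=[C:8](N)O`, a ketenimine in which C2 is doubly bonded to both nitrogen and C8, and `[CH2:4]=O`, formaldehyde, in which C4 now bears the former H2 beside its first hydrogen.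

Electronic energies in the gas phase, barriers from the minimum at the reactant end of the path; both levels on geometries from B3LYP-D3(BJ)/def2-SVP. Between M06-2X/def2-TZVP and ωB97M-V/def2-TZVP this step's barrier moves by -0.3 kcal/mol: from 76.0 kcal/mol to 75.7 kcal/mol. The class's own record, 309 steps computed alike: a median move of +0.2 kcal/mol, eight of ten from -1.6 kcal/mol to +1.3 kcal/mol: this step lies inside that span. The class's median move is small, +0.2 kcal/mol, so it is the allowance that counts; what carries over to a next step computed alike is the barrier at M06-2X/def2-TZVP plus the class's median, with an allowance of 1.8 kcal/mol, as an estimate of the barrier at ωB97M-V/def2-TZVP: of the steps counted, eight of ten or more bear that out. This step itself: 76.0 kcal/mol at M06-2X/def2-TZVP against 75.7 kcal/mol at ωB97M-V/def2-TZVP, 0.3 kcal/mol apart; with the median added 76.2 kcal/mol, 0.5 kcal/mol apart: within the allowance; for this one step adding the median widens the miss. This step is one of the 309 steps counted.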